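`N#Cc1cccc(S[C:8]([O:5][CH2:9][CH:4]=[CH2:6])=[S:7])c1`

Three heteroatoms sit on C8 in the reactant `N#Cc1cccc(S[C:8]([O:5][CH2:9][CH:4]=[CH2:6])=[S:7])c1`: S7 by a double bond, O5 by a single bond, and a second sulfur that carries a benzene ring, with a cyano group meta to that sulfur on the ring. The product side of the step is `N#Cc1cccc(S[C:8](=[O:5])[S:7][CH2:6][CH:4]=[CH2:9])c1`. As drawn, from left to right, this step is a [3,3] rearrangement of an O-allylic thiono compound to the S-allylic thiolo compound, drawn as one step. In the reactant, O5 carries the allyl chain through the methylene carbon C9. C9 is bonded to C4, which bears one hydrogen, and C4 is joined by a double bond to the methylene end C6. S7 has C8 as its only partner on this side. In the product, C8 is a carbonyl carbon, O5 is its carbonyl oxygen and has no other partner, and S7 links C8 to the allyl chain. The new bond is S7-C6, and the bond that is gone is O5-C9. C8-O5 rises to a double bond and S7-C8 drops to a single bond. Along the chain, C9-C4 rises to a double bond and C4-C6 drops to a single bond. C6, which bears two hydrogens on both sides, is now the carbon attached to a heteroatom, and C9 is now the methylene end of the chain. The two levels differ in how the energy is computed, not in the structures: the geometries are those of B3LYP-D3(BJ)/def2-SVP; each reaction energy is taken between the reactant and the product, each at its lowest located minimum; the comparison is of electronic energies in the gas phase. The reaction energy of this step is -13.7 kcal/mol at M06-2X/def2-TZVP, -14.7 kcal/mol at ωB97M-V/def2-TZVP, a shift of -1.0 kcal/mol. Among the 344 steps counted for this class, the same change of level shifts the reaction energy by -1.4 kcal/mol in the median, by -1.8 kcal/mol to -1.1 kcal/mol in eight of ten; among those counted, this step lies over that span. With a further step of this class in hand, the reaction energy at ωB97M-V/def2-TZVP is estimated as the one at M06-2X/def2-TZVP less 1.4 kcal/mol, usually to within 0.4 kcal/mol (how far that span reaches from its median); what the margin covers is the shift's spread among the counted steps, not the error of either level. For this step the rule yields -13.7 kcal/mol less 1.4 kcal/mol, that is -15.1 kcal/mol, where ωB97M-V/def2-TZVP gives -14.7 kcal/mol; the two values lie 0.4 kcal/mol apart, inside the margin; since the margin is the span's longer side, a step beyond the end nearer the median can still lie inside it.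

How often such an estimate holds was counted on some computed cases of the class; for further cases it may hold less often.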